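`FC(F)(F)c1ccc(/[CH:9]=[CH:3]/[O:8][CH2:1][C:5]#[CH:6])cc1`

A: The aryl ring with its trifluoromethyl group sits on C9, which is doubly bonded to C3. C3 carries O8, O8 carries the methylene carbon C1, and C1 is joined to C5, the inner carbon of a terminal alkyne that ends in C6. The step as drawn: `FC(F)(F)c1ccc(/[CH:9]=[CH:3]/[O:8][CH2:1][C:5]#[CH:6])cc1>>FC(F)(F)c1ccc([C@@H:9]([CH:6]=[C:5]=[CH2:1])[CH:3]=[O:8])cc1`

B: What must change?

A: C9-C6 forms and O8-C1 breaks. C3-O8 rises to a double bond, C1-C5 rises to a double bond, C9-C3 drops to a single bond, and C5-C6 goes from triple to double. The step drawn here, read from left to right, is a propargyl Claisen-type [3,3]-sigmatropic rearrangement to an allene.

B: What would one expect from these structures alone?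

A: The forecaster reasoned that C9, C3, O8, C1, C5 and C6 would form one cyclic array. It expected a single stage with one saddle point and no intermediate.

B: And the height of the climb?

A: The forecaster reasoned that C9 would lose its conjugation with the ring, and that loss should make the climb harder. It also thought that the alkyne end C6 would be a poor partner for the new bond. It judged the barrier to be typical of a thermal uncatalysed shift of this kind.

B: Which bond should move first?

A: The forecaster expected O8-C1 to loosen ahead of the closing of C9-C6, because oxygen would readily take up the developing charge. It pictured the transition state sitting midway, since both bonds would be partly made and partly broken.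

B: How do we read the path?

A: For all that comes, the level is B3LYP-D3(BJ)/def2-SVP in the gas phase and the energies are given in electronic energy, unless something else is named; a barrier is counted from the minimum at the reactant end of the path. Likewise, by bond order is meant the Wiberg bond order in the IAO basis, by charge the IAO charge.

B: Where does the transition state lie?

A: The transition state lies at 38% of the stretch of the path in which the bonds change.

B: And C9-C6 and O8-C1 at that saddle?

A: At 38% of the stretch of the path in which the bonds change the electronic energy at B3LYP-D3(BJ)/def2-SVP in the gas phase is 26.5 kcal/mol above the minimum at the reactant end of the path, with C9-C6 at 2.24 Å (bond order 0.30), O8-C1 at 1.85 Å (0.48).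

B: How high is that saddle?

A: The calculation gives a barrier in electronic energy above the minimum at the reactant end of the path at ωB97M-V/def2-TZVP//B3LYP-D3(BJ)/def2-SVP in the gas phase that comes to 30.7 kcal/mol. Beside it stands a barrier in electronic energy above the minimum at the reactant end of the path at B3LYP-D3(BJ)/def2-SVP in the gas phase that comes to 26.5 kcal/mol. The blind forecast of 30.0 kcal/mol for the barrier in electronic energy above the minimum at the reactant end of the path at B3LYP-D3(BJ)/def2-SVP in the gas phase was 3.5 kcal/mol too high. As to position, the blind forecast that the transition state would be central does not hold: the two forming and breaking bonds have made 39% of their change in bond order at the transition state, on average: by that measure (under 40% early, over 60% late) it is early; where it lies on the way, in per cent of the stretch, is another measure.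

B: Do the two bonds change together or one after the other?

A: The blind forecast that O8-C1 would change before C9-C6 along the path has the numbers leaning in its favour: the bond orders at the saddle put O8-C1 ahead, though the lead is not wide enough on every measure for a firm call.

B: How many stages does the path have?

A: The forecast that the path would run in one stage holds: the path has a single stage.

B: And C9-C6 and O8-C1 beyond the saddle?

A: At 96% of the stretch of the path in which the bonds change the electronic energy at B3LYP-D3(BJ)/def2-SVP in the gas phase is 3.8 kcal/mol below the minimum at the reactant end of the path, with C9-C6 at 1.59 Å (bond order 0.91), O8-C1 at 2.44 Å (0.03). The point at 96% of that stretch is not the path's end: its energy stands 15.8 kcal/mol above the minimum at the product end of the path. The step has a reaction energy in electronic energy between the minima at the two ends of the path at B3LYP-D3(BJ)/def2-SVP in the gas phase that comes to -19.6 kcal/mol.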